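Student: How high is the barrier for splitting `[CH2:3]=[N+:4]1[CH2:9][CH2:5][N:6]1[O-:2]` into `C=NN=O` and `C=C`, and what does the transition state look like?

Tutor: Let us begin where somebody begins who has only the drawings. On seeing the structures, the forecaster thought of a four-membered ring that should come apart into two fragments. The forecaster reasoned that the separated formal charges would be cancelled and that a conjugated neutral fragment and a stable alkene would be set free, so the barrier was expected to be moderate. The forecaster argued that the two ring bonds should not stretch in step. It reasoned that the electron pair of N4-C9 could settle on the positively charged N4 and quench that charge, so this bond was expected to be the one stretched further at the transition state. Cleavage of N6-C5 was expected to trail, and the forecaster pictured that bond as only slightly lengthened at the saddle point. The forecaster judged that one advanced bond and one bond at its beginning should average out to a central transition state.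

Before we turn to the calculation, read the labelled reaction yourself: `[O-:2][N:6]1[N+:4](=[CH2:3])[CH2:9][CH2:5]1>>[O:2]=[N:6][N:4]=[CH2:3].[CH2:5]=[CH2:9]`. The ring holds N4, N6, C5 and C9. N4 carries the formal positive charge and the exocyclic methylene group C3. N6 carries the negatively charged oxygen O2. Two bonds break, N4-C9 and N6-C5, and none forms. In the drawings C9-C5 rises to a double bond and N6-O2 rises to a double bond.

Now the geometry. In the optimised starting structure the two ring bonds show an N4-C9 distance of 1.47 Å at the reactant end of the path and an N6-C5 distance of 1.48 Å. The reacting atoms form a ring of four atoms at the saddle point, which has a single imaginary frequency of 485i cm-1. There the calculation finds an N4-C9 distance of 1.81 Å at the transition state. On this bond, the forecast of 2.10 Å for N4-C9 came out 0.29 Å too long. The other ring bond comes with an N6-C5 distance of 2.18 Å. The forecast of 1.70 Å for N6-C5 came out 0.48 Å too short.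

The next question is how far the bonds have come in electronic terms. A word on definitions: charges are IAO charges and bond orders are Wiberg bond orders in the IAO basis, at B3LYP-D3(BJ)/def2-SVP. Computed at the saddle point are a bond order of 0.53 for N4-C9 at the transition state and a bond order of 0.30 for N6-C5. Expressed as progress, N4-C9 has made 45% of its change in bond order, and N6-C5 has made 68% of its change in bond order. The two-carbon fragment and the nitrogen-oxygen bond can be followed the same way, with a bond order of 1.34 for C9-C5 and a bond order of 1.72 for N6-O2. The imaginary mode itself is another matter: N4-C9 makes up 84% of the stretching of the two breaking bonds in the imaginary mode. As for the course of the path, the path runs in one stage.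

Then the energies, and here the convention has to be fixed: the level is M06-2X/def2-TZVP//B3LYP-D3(BJ)/def2-SVP in the gas phase and the energies are given in electronic energy, unless something else is named; a barrier is counted from the minimum at the reactant end of the path. For the whole step the calculation gives a reaction energy in electronic energy between the minima at the two ends of the path at M06-2X/def2-TZVP//B3LYP-D3(BJ)/def2-SVP in the gas phase that comes to -11.2 kcal/mol. Two other functionals can be asked for the climb. One yields a barrier of 22.4 kcal/mol in electronic energy above the minimum at the reactant end of the path at B3LYP-D3(BJ)/def2-SVP in the gas phase. Another yields a barrier of 24.2 kcal/mol in electronic energy above the minimum at the reactant end of the path at ωB97M-V/def2-TZVP//B3LYP-D3(BJ)/def2-SVP in the gas phase. The reference treatment of this answer has a barrier of 24.8 kcal/mol in electronic energy above the minimum at the reactant end of the path at M06-2X/def2-TZVP//B3LYP-D3(BJ)/def2-SVP in the gas phase. Set against this value, the blind forecast of 22.0 kcal/mol for the barrier in electronic energy above the minimum at the reactant end of the path at M06-2X/def2-TZVP//B3LYP-D3(BJ)/def2-SVP in the gas phase came out 2.8 kcal/mol too low.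

What remains is your second question, the overall position of the saddle point along the way from ring to fragments. From the bond orders, on average the two breaking bonds stand at 56% of their change in bond order at the transition state. Regarding that position, the blind forecast that the transition state would be central holds: this is a central transition state.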